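The ring in which the bonds change can be read from the reaction as drawn: `COC(=O)[CH:7]=[N+:2]=[N-:6].c1cc(C[C:4]#[CH:9])co1>>COC(=O)[C@@H:7]1[N:2]=[N:6][CH:9]=[C:4]1Cc1ccoc1`. At the saddle point the reacting atoms form a ring of five atoms: C7, N2, N6, C9 and C4. The step drawn here, read from left to right, is a 1,3-dipolar cycloaddition of a diazo compound to an alkyne.

Which bonds does the drawing ask to change? The diazo carbon C7 carries the ester group and one hydrogen. It is joined to N2, and N2 is joined to the terminal N6. The alkyne offers C4, which bears the methylene link to the furan ring, and the terminal C9. Two bonds form: C7-C4 and N6-C9. C7-N2 drops to a single bond. C4-C9 is drawn triple on the left and double in the product. The formal charges on N2 and N6 are gone on the right.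

Where was the structure of the saddle point found? The saddle point and the minima on both sides were optimised at B3LYP-D3(BJ)/def2-SVP in the gas phase. The saddle point is s-trans: the non-reacting carbonyl group on C7 has its oxygen on the side of its bond to C7 away from the double bond C7-N2. Each other level here is a single point on those geometries.

How high is the barrier of this step, and how far does that number differ from level to level? Both questions need a convention for the energies. Unless something else is named, an energy here is an electronic energy at B3LYP-D3(BJ)/def2-SVP in the gas phase and a barrier is counted from the separated molecules.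

What does a change of level do to this barrier? Take B3LYP-D3(BJ)/def2-TZVP to begin with: with B3LYP-D3(BJ)/def2-SVP as the reference, B3LYP-D3(BJ)/def2-TZVP//B3LYP-D3(BJ)/def2-SVP gives a barrier, counted from the separated molecules, that is 4.2 kcal/mol higher, in electronic energy in the gas phase. Next comes M06-2X/def2-TZVP: with B3LYP-D3(BJ)/def2-SVP as the reference, M06-2X/def2-TZVP//B3LYP-D3(BJ)/def2-SVP gives a barrier, counted from the separated molecules, that is 7.2 kcal/mol higher, in electronic energy in the gas phase. Then comes PBE0-D3(BJ)/def2-TZVP: with B3LYP-D3(BJ)/def2-SVP as the reference, PBE0-D3(BJ)/def2-TZVP//B3LYP-D3(BJ)/def2-SVP gives a barrier, counted from the separated molecules, that is 3.4 kcal/mol higher, in electronic energy in the gas phase.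

What, then, are the barriers themselves? The level of the geometry gives a 13.4 kcal/mol barrier at B3LYP-D3(BJ)/def2-SVP in the gas phase, in electronic energy, above the separated molecules. The first single point gives a 17.6 kcal/mol barrier at B3LYP-D3(BJ)/def2-TZVP//B3LYP-D3(BJ)/def2-SVP in the gas phase, in electronic energy, above the separated molecules. The second gives a 20.6 kcal/mol barrier at M06-2X/def2-TZVP//B3LYP-D3(BJ)/def2-SVP in the gas phase, in electronic energy, above the separated molecules. The third gives a 16.8 kcal/mol barrier at PBE0-D3(BJ)/def2-TZVP//B3LYP-D3(BJ)/def2-SVP in the gas phase, in electronic energy, above the separated molecules.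

What separates the two sides of the reaction as a whole? The level of the geometry gives a -48.1 kcal/mol reaction energy at B3LYP-D3(BJ)/def2-SVP in the gas phase, in electronic energy, between the separate, relaxed molecules of the two sides. The first single point gives a -42.1 kcal/mol reaction energy at B3LYP-D3(BJ)/def2-TZVP//B3LYP-D3(BJ)/def2-SVP in the gas phase, in electronic energy, between the separate, relaxed molecules of the two sides. The second gives a -44.1 kcal/mol reaction energy at M06-2X/def2-TZVP//B3LYP-D3(BJ)/def2-SVP in the gas phase, in electronic energy, between the separate, relaxed molecules of the two sides. The third gives a -52.1 kcal/mol reaction energy at PBE0-D3(BJ)/def2-TZVP//B3LYP-D3(BJ)/def2-SVP in the gas phase, in electronic energy, between the separate, relaxed molecules of the two sides.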